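A: Start from the reactant as drawn, `C=N[C:5](=[CH2:6])[CH:1](C)[C:2](=O)[OH:9]`. C1 carries a methyl group, the carboxylic acid carbon C2 and the vinylic carbon C5. C5 is double-bonded to the methylene end C6 and also holds the imine nitrogen. The acid hydrogen H9 sits on O9.

B: And the products are `C=N/[C:5]([CH3:6])=[CH:1]\C` and `O=[C:2]=[O:9]`. Which bonds must change to get there?

A: H9 leaves the acid oxygen, so O9-H9 breaks, and C6-H9 forms. C1-C2 breaks, which releases carbon dioxide. C2-O9 rises to a double bond, C1-C5 rises to a double bond, and C5-C6 drops to a single bond.

B: Count the atoms involved at the saddle point.

A: C1, C2, O9, H9, C6 and C5. At the saddle point the reacting atoms form a ring of six atoms.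

B: Then the open questions. How high is the climb, and how does the number move when these geometries are carried to other levels?

A: The convention comes in here: energies are given in electronic energy at B3LYP-D3(BJ)/def2-SVP in the gas phase, unless something else is named, and a barrier is counted from the minimum at the reactant end of the path. For this decarboxylation the calculation gives a barrier in electronic energy above the minimum at the reactant end of the path at B3LYP-D3(BJ)/def2-SVP in the gas phase that comes to 24.7 kcal/mol. Across the step it gives a reaction energy in electronic energy between the minima at the two ends of the path at B3LYP-D3(BJ)/def2-SVP in the gas phase that comes to -12.7 kcal/mol.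

B: Take away the dispersion term and keep the basis set. What then?

A: The calculation gives a barrier in electronic energy above the minimum at the reactant end of the path at B3LYP/def2-SVP//B3LYP-D3(BJ)/def2-SVP in the gas phase that comes to 24.7 kcal/mol. As for the difference, going from B3LYP-D3(BJ)/def2-SVP to B3LYP/def2-SVP//B3LYP-D3(BJ)/def2-SVP, in electronic energy in the gas phase, moves the barrier, counted from the minimum at the reactant end of the path, by 0.0 kcal/mol, which counts as about the same. The products then lie at a reaction energy in electronic energy between the minima at the two ends of the path at B3LYP/def2-SVP//B3LYP-D3(BJ)/def2-SVP in the gas phase that comes to -14.2 kcal/mol.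

B: Now the two levels with the other basis set, one after another.

A: For the next one the calculation gives a barrier in electronic energy above the minimum at the reactant end of the path at M06-2X/def2-TZVP//B3LYP-D3(BJ)/def2-SVP in the gas phase that comes to 31.3 kcal/mol. Against the starting value, going from B3LYP-D3(BJ)/def2-SVP to M06-2X/def2-TZVP//B3LYP-D3(BJ)/def2-SVP, in electronic energy in the gas phase, raises the barrier, counted from the minimum at the reactant end of the path, by 6.6 kcal/mol. For the whole step it gives a reaction energy in electronic energy between the minima at the two ends of the path at M06-2X/def2-TZVP//B3LYP-D3(BJ)/def2-SVP in the gas phase that comes to -11.4 kcal/mol.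

B: And the remaining level?

A: There the calculation gives a barrier in electronic energy above the minimum at the reactant end of the path at ωB97M-V/def2-TZVP//B3LYP-D3(BJ)/def2-SVP in the gas phase that comes to 30.4 kcal/mol. For the products it gives a reaction energy in electronic energy between the minima at the two ends of the path at ωB97M-V/def2-TZVP//B3LYP-D3(BJ)/def2-SVP in the gas phase that comes to -11.5 kcal/mol.

B: And its shift?

A: By the calculation, going from B3LYP-D3(BJ)/def2-SVP to ωB97M-V/def2-TZVP//B3LYP-D3(BJ)/def2-SVP, in electronic energy in the gas phase, raises the barrier, counted from the minimum at the reactant end of the path, by 5.7 kcal/mol.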